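`C[C:3]1=[N+:2]([O-:8])CCC1.c1cc([C:6]#[CH:1])ccn1`

The question: across five terminal alkynes that add to one cyclic nitrone, how high is the barrier of each member, and which other quantity changes along with it?

The partner common to all members is the nitrone `C[C:3]1=[N+:2]([O-:8])CCC1`. Its five-membered ring holds the double bond between C3 and N2. C3 carries a methyl group, and N2 carries O8 with its negative charge. The other partner has the triple bond C6-C1, with a hydrogen on C1 and the group that varies on C6. In the 4-pyridyl member this partner is `C#Cc1ccncc1`, and the whole step is drawn as `C[C:3]1=[N+:2]([O-:8])CCC1.c1cc([C:6]#[CH:1])ccn1>>C[C@:3]12CCC[N:2]1[O:8][CH:1]=[C:6]2c1ccncc1`. Two bonds form, C3-C6 and O8-C1. The reacting atoms C3, N2, O8, C1 and C6 make a ring of five atoms at the transition state. In the product C3-N2 drops to a single bond, C6-C1 is drawn as a double bond, and C3 is a quaternary centre that still bears its methyl group. The new ring shares C3-N2 with the old one.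

The group that varies sits on C6, the alkyne carbon that bonds to C3. Three members place an unsaturated ring on C6. In the 4-pyridyl group the ring nitrogen stands opposite the ring carbon joined to C6. The 2-furyl group in `[CH:1]#[C:6]c1ccco1` has its ring oxygen next to that carbon, and the 3-furyl group in `[CH:1]#[C:6]c1ccoc1` has one ring carbon between them. Two members place a saturated carbon on C6. In `[CH:1]#[C:6]C1OCCO1` the 1,3-dioxolan-2-yl group joins C6 through a ring carbon that bears two oxygens. In `[CH:1]#[C:6]CC(=O)OC` the (methoxycarbonyl)methyl group joins C6 through a methylene carbon, with the ester group attached to that methylene.

From the structures one would expect the barrier to turn on two things: how strongly the group on C6 would polarize the triple bond toward the nitrone and how much it would get in the way of the forming bond. The forecaster expected that the 4-pyridyl member would have the lowest barrier because its ring would be the most electron-poor of the three. The forecaster judged that the 2-furyl member should come next and that the 3-furyl member should stand above it because its ring would conjugate less effectively. The forecaster thought that the two saturated groups would leave the alkyne close to an unactivated one and that they should stand above all three rings. It reasoned that the (methoxycarbonyl)methyl group would offer only a weak inductive pull through its methylene spacer and would be slender at C6. It reasoned that the branched acetal carbon of the 1,3-dioxolan-2-yl group would obstruct the forming bond to C3, and it expected that this member would have the highest barrier.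

The level is ωB97M-V/def2-TZVP//B3LYP-D3(BJ)/def2-SVP in the gas phase, the energies are given in electronic energy and a barrier is counted from the complex of the two partners, unless something else is named. The blind forecast that the barriers would rise in the order the 4-pyridyl member, the 2-furyl member, the 3-furyl member, the (methoxycarbonyl)methyl member and the 1,3-dioxolan-2-yl member does not hold: in rising order of the barrier in electronic energy above the complex of the two partners at ωB97M-V/def2-TZVP//B3LYP-D3(BJ)/def2-SVP in the gas phase: the 4-pyridyl member, 17.2 kcal/mol; the 2-furyl member, 19.3 kcal/mol, and the 1,3-dioxolan-2-yl member, 19.4 kcal/mol, and the 3-furyl member, 20.0 kcal/mol, about the same; the (methoxycarbonyl)methyl member, 23.8 kcal/mol. Over the five members the calculation gives a range of 6.6 kcal/mol between the lowest and the highest value of the barrier in electronic energy above the complex of the two partners at ωB97M-V/def2-TZVP//B3LYP-D3(BJ)/def2-SVP in the gas phase in the series. Beside it stands a range of 6.4 kcal/mol between the lowest and the highest value of the barrier in electronic energy above the complex of the two partners at B3LYP-D3(BJ)/def2-SVP in the gas phase in the series.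

The first quantity to set beside these barriers is the reaction energy. In rising order of the reaction energy in electronic energy between the minima at the two ends of the path at ωB97M-V/def2-TZVP//B3LYP-D3(BJ)/def2-SVP in the gas phase: the 1,3-dioxolan-2-yl member, -42.0 kcal/mol; the 4-pyridyl member, -40.5 kcal/mol, and the 2-furyl member, -40.4 kcal/mol, about the same; the 3-furyl member, -39.1 kcal/mol, and the (methoxycarbonyl)methyl member, -38.5 kcal/mol, about the same. Does a lower reaction energy go with a lower barrier here?

Among the five members, in four of the five pairs that differ in both, the lower barrier in electronic energy above the complex of the two partners at ωB97M-V/def2-TZVP//B3LYP-D3(BJ)/def2-SVP in the gas phase goes with the lower reaction energy between the minima at the two ends of the path, in the other one with the higher; in two further pairs the barrier differs though the reaction energy does not.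

The next quantity is a length, that of the forming bond C3-C6. In rising order of the length of C3-C6 at the transition state: the 1,3-dioxolan-2-yl member, 2.27 Å, and the (methoxycarbonyl)methyl member, 2.28 Å, about the same; the 3-furyl member, 2.33 Å, and the 2-furyl member, 2.34 Å, about the same; the 4-pyridyl member, 2.42 Å. Does a longer distance go with a lower barrier here?

Among the five members, in every pair that differs in both, the lower barrier in electronic energy above the complex of the two partners at ωB97M-V/def2-TZVP//B3LYP-D3(BJ)/def2-SVP in the gas phase goes with the longer C3-C6 distance at the transition state; in one further pair the barrier differs though that distance does not.

How far have the forming bonds come at these transition states? By bond order is meant the Wiberg bond order in the IAO basis, by charge the IAO charge, at B3LYP-D3(BJ)/def2-SVP. The transition state is early in all five members. For two members of different kinds, the two forming bonds have made 33% of their change in bond order on average at the transition state of the 4-pyridyl member, and the two forming bonds have made 32% of their change in bond order on average at the transition state of the (methoxycarbonyl)methyl member.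

How evenly do the two forming bonds change? Among the three ring members the calculation finds a synchronicity of 0.71 at the transition state of the 4-pyridyl member, a synchronicity of 0.83 at the transition state of the 3-furyl member and a synchronicity of 0.88 at the transition state of the 2-furyl member. The two members with a saturated carbon on C6 show a synchronicity of 0.96 at the transition state of the 1,3-dioxolan-2-yl member and a synchronicity of 0.98 at the transition state of the (methoxycarbonyl)methyl member. In these two, at the transition state of the (methoxycarbonyl)methyl member, O8-C1 and C3-C6 are about equally far along, and at the transition state of the 1,3-dioxolan-2-yl member, O8-C1 and C3-C6 are about equally far along.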